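In `c1ccc([N-:5][N+:8]#[CH:4])cc1.CCOC[C:9]#[CH:1]>>CCOC[c:9]1[n:5](-c2ccccc2)[n:8][cH:4][cH:1]1`, a phenyl group sits on N5 and a hydrogen sits on C4, at the two ends of a chain of three atoms. The phenyl ring is attached to N5 through one of its ring carbons, and C4 carries no other group. N5 has a formal negative charge. The middle atom, N8, has a formal positive charge, a single bond to N5 and a triple bond to C4, and the molecule as a whole is neutral. The other molecule is an alkyne, with C9 and C1 as its triply bonded carbons. C1 is the terminal carbon and bears a hydrogen. C9 bears a methylene group, and this methylene is joined to the oxygen of an ethyl ether, one carbon away from C9. Two bonds form when the molecules combine: C4-C1 joins the carbon end of the chain to the terminal alkyne carbon, and N5-C9 joins the nitrogen end to the substituted alkyne carbon. C4-N8 drops to a double bond, and C1-C9 drops to a double bond. The atoms N5, N8, C4, C1 and C9 now make up a ring of five atoms. In this ring, N5 bears the new bond to C9, and both formal charges are gone.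

Of this reaction's class 30 reactions are computed by us and summarised on a card (the numbers of one class's reactions, counted together); each is, as drawn, a 1,3-dipolar cycloaddition of a nitrile imine to an alkyne; without exception they pair a nitrile imine with a terminal alkyne; where a reaction has more than one path, the card counts the one that bonds the substituted carbon of the alkyne to the nitrogen end of the dipole. The setting: electronic energy, ωB97M-V/def2-TZVP//B3LYP-D3(BJ)/def2-SVP, the gas phase; a barrier is measured from the separated molecules. The barriers on the card centre on a median of 6.0 kcal/mol and, for eight of ten, stay between 1.4 kcal/mol and 8.8 kcal/mol. For a member left out, the estimate by the others' median lies 2.5 kcal/mol from its calculated barrier on the mean; it comes within two kcal/mol for 47% of the members. The estimate for this reaction is 6.0 kcal/mol: the median of the members beside it. The barrier that the calculation finds for this reaction is 7.6 kcal/mol. Held against the range that eight in ten of the card's barriers fill, this barrier lies inside it. The estimate missed by 1.6 kcal/mol, too low; that is smaller than the card's mean error of 2.5 kcal/mol. At the saddle point, for C4-C1 the card's middle eight tenths run from 2.24 Å to 2.35 Å, the card's estimate is 2.30 Å, the calculated length 2.28 Å; for N5-C9 the card's middle eight tenths run from 2.45 Å to 2.70 Å, the card's estimate is 2.62 Å, the calculated length 2.57 Å.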